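What can be read off the drawings before any energy is asked for? In `Fc1ccc([C:6]#[N+:3][O-:5])cc1` the carbon C6 carries a fluorophenyl ring and is joined through N3 to the terminal oxygen O5; the formal charges sit on N3 and O5. In `C/[CH:7]=[CH:2]/C=O` the alkene carbon C2 bears the aldehyde group and C7 bears a methyl group. C6-C2 forms and O5-C7 forms, and the product `C[C@H:7]1[O:5][N:3]=[C:6](c2ccc(F)cc2)[C@@H:2]1C=O` has a ring of five atoms. At the saddle point the reacting atoms form a ring of five atoms as well, with the enal s-trans.

How high should the climb be? The forecaster reasoned that the aryl group conjugates with the dipole and would raise the barrier somewhat. It reasoned that the extended form of the enal should help. The forecaster thought that both partners would give up part of their conjugation on the way to the two new bonds. For the reaction energy, the forecaster argued that pi bonding would be traded for two strong sigma bonds, and it expected this gain to be tempered by the conjugation lost in both partners.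

A number needs a convention first: unless something else is named, an energy here is an electronic energy at ωB97M-V/def2-TZVP on geometries from B3LYP-D3(BJ)/def2-SVP in the gas phase, and a barrier is counted from the separated molecules. For the saddle point the calculation finds a barrier in electronic energy above the separated molecules at ωB97M-V/def2-TZVP//B3LYP-D3(BJ)/def2-SVP in the gas phase that comes to 10.3 kcal/mol. On the height of the climb, the blind forecast of 14.0 kcal/mol for the barrier in electronic energy above the separated molecules at ωB97M-V/def2-TZVP//B3LYP-D3(BJ)/def2-SVP in the gas phase lies 3.7 kcal/mol over the calculated value. Across the whole step there is a reaction energy of -46.3 kcal/mol in electronic energy between the separate, relaxed molecules of the two sides at ωB97M-V/def2-TZVP//B3LYP-D3(BJ)/def2-SVP in the gas phase. The blind forecast of -40.0 kcal/mol for the reaction energy in electronic energy between the separate, relaxed molecules of the two sides at ωB97M-V/def2-TZVP//B3LYP-D3(BJ)/def2-SVP in the gas phase lies 6.3 kcal/mol over the calculated value.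

Which kind of energy is meant, though? With the vibrations at rest included, going from electronic energy to electronic energy with zero-point energy at B3LYP-D3(BJ)/def2-SVP in the gas phase raises the barrier, counted from the separated molecules, by 1.1 kcal/mol. Next in line, going from electronic energy to enthalpy at B3LYP-D3(BJ)/def2-SVP in the gas phase moves the barrier, counted from the separated molecules, by 0.5 kcal/mol, which counts as about the same. The free energy of activation is the free energy of the transition state minus that of the starting point, thermal and entropic terms included, and it is the quantity that enters a rate. In the harmonic treatment, going from electronic energy to free energy (harmonic, 1 atm) at B3LYP-D3(BJ)/def2-SVP in the gas phase raises the barrier, counted from the separated molecules, by 13.8 kcal/mol. With the low modes handled after Grimme, the result is a barrier in free energy (low modes after Grimme, 1 atm) above the separated molecules at ωB97M-V/def2-TZVP//B3LYP-D3(BJ)/def2-SVP in the gas phase that comes to 24.6 kcal/mol. What does the standard state do? The same treatment at the other standard state yields a barrier in free energy (low modes after Grimme, 1 M) above the separated molecules at ωB97M-V/def2-TZVP//B3LYP-D3(BJ)/def2-SVP in the gas phase that comes to 22.7 kcal/mol.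

And from where is the count taken? The two partners can meet in a complex, and from that zero the optimised structures give a barrier in electronic energy above the complex of the two partners at ωB97M-V/def2-TZVP//B3LYP-D3(BJ)/def2-SVP in the gas phase that comes to 17.6 kcal/mol. In free energy the same zero leads to a barrier in free energy (low modes after Grimme, 1 atm) above the complex of the two partners at ωB97M-V/def2-TZVP//B3LYP-D3(BJ)/def2-SVP in the gas phase that comes to 19.1 kcal/mol. How far apart do the two zeros lie on the level of the geometries? There, counted from the complex of the two partners the barrier in electronic energy at B3LYP-D3(BJ)/def2-SVP in the gas phase is 10.0 kcal/mol higher than counted from the separated molecules. The depth of the complex is no sharp number here: in a double-zeta basis close partners borrow each other's basis functions, and that lowers both the complex and the transition state by a few kcal/mol against the separated molecules.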